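`[CH:1]#[N+:6][NH-:2].C[C:7](CO)=[CH2:9]`

The ring of reacting atoms at the saddle point of this step has five members, C1, N6, N2, C9 and C7, and they come from two molecules: `[CH:1]#[N+:6][NH-:2].C[C:7](CO)=[CH2:9]>>C[C@:7]1(CO)[CH:1]=[N:6][NH:2][CH2:9]1`. On the left stands the nitrile imine, a chain of three heavy atoms. C1 bears one hydrogen and is joined to N6 by a triple bond; N6 carries a positive formal charge and is joined by a single bond to N2, which bears one hydrogen and a negative formal charge. The second molecule is an alkene with a double bond between C7 and C9. C9 is a methylene end with two hydrogens. C7 bears no hydrogen: it carries a methyl group and a hydroxymethyl group, whose hydroxyl oxygen stands one carbon away from C7. As drawn, from left to right, this step is a 1,3-dipolar cycloaddition of a nitrile imine to an alkene.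

Two bonds form, and both join the two molecules. C1-C7 forms between the carbon end of the nitrile imine and the substituted carbon of the alkene. N2-C9 forms between the nitrogen end of the nitrile imine and the methylene end of the alkene. Each end of the nitrile imine thus meets one end of the alkene: C1 meets the substituted end, N2 the unsubstituted end. Within the alkene, C7-C9 drops to a single bond. Within the nitrile imine, C1-N6 goes from the triple bond of the drawing to the double bond of the product. N6-N2 is drawn as a single bond on both sides of the arrow. The product as drawn carries no formal charges, and its ring runs from C7 through C1, N6, N2 and C9 back to C7. C7 has four carbon neighbours there: the methyl carbon, the hydroxymethyl carbon, C1 and C9, and it is drawn with a defined configuration. C1 and N2 each keep their one hydrogen, C9 keeps its two, and N6 bears none on either side. The methyl and hydroxymethyl groups stay on C7, and none of their own bonds stands among those that change.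

How far a bond has come means the share that it has made of its change in Wiberg bond order between the path's two ends; energies are electronic, at B3LYP-D3(BJ)/def2-SVP, in the gas phase, counted from the complex of the two partners. The barrier comes to 12.3 kcal/mol, the reaction energy to -55.4 kcal/mol. The saddle point in numbers: C1-C7 2.30 Å (bond order 0.26) and N2-C9 2.40 Å (bond order 0.24). At the saddle point the two forming bonds have come 25% of their way on the mean; its class, 273 steps computed alike, has a median of 23%, with eight of ten from 19% to 26%: this step lies at the upper edge of that span, within a point of its end. Up to a reaction energy of -56.0 kcal/mol, their median, these steps make up the more downhill half, with saddle points at a median of 22%; the other half at 25%: in this class the bonds have come less far at the saddle points of the more downhill steps; this step is of the less downhill half. Three classes, computed alike and ordered by their median reaction energies, each with that median and, behind it, the median of how far the bonds have come at its saddle points: this step's class, 273 steps: -56.0 kcal/mol, 23%; a [2+2] cycloaddition of a ketene with an alkene to a cyclobutanone, 53 steps: -28.4 kcal/mol, 41%; a Chugaev elimination, 42 steps: +2.6 kcal/mol, 45%. Within 4 points of the median of this step's class: there lie eight of ten or more of its steps, and so much a next step of the class has to allow for; less far the more downhill that next step is.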